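How high is the barrier of this step, and how does that figure read in each kind of energy? In `C[C:9](=[CH2:7])/[CH:8]=[CH:5]/Cl.C[C:1]#[C:2]C#N>>C[C:9]1=[CH:8][C@H:5](Cl)[C:2](C#N)=[C:1](C)[CH2:7]1`, chlorine sits on C5, next to C8, and a methyl group sits on C9, which is bonded to the methylene end C7. The alkyne carries a methyl group on C1 and a cyano group on C2. Two bonds form, C7-C1 and C5-C2, so a six-membered ring closes. C9-C8 rises to a double bond, C7-C9 and C8-C5 drop to single bonds, and C1-C2 drops from a triple to a double bond. As drawn, from left to right, this step is a Diels-Alder reaction with an alkyne as the dienophile.

From the structures one would expect the cyano group to lower the frontier orbital of the alkyne and make it a decent partner. The methyl group on C1 would push electron density back, and the chlorine on C5 should withdraw inductively and get in the way at C5-C2. The forecaster judged the orientation with C2 next to C5 to be the less favoured one, and it expected a somewhat raised barrier for that alignment. The forecaster reasoned that the reaction energy would be negative, because sigma bonds would replace pi bonds. It expected some lost substituent conjugation to temper this.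

Energies are given in electronic energy at ωB97M-V/def2-TZVP//B3LYP-D3(BJ)/def2-SVP in the gas phase and a barrier is counted from the separated molecules, unless something else is named. The calculation finds a 24.1 kcal/mol barrier at ωB97M-V/def2-TZVP//B3LYP-D3(BJ)/def2-SVP in the gas phase, in electronic energy, above the separated molecules. The blind forecast of 26.0 kcal/mol for the barrier in electronic energy above the separated molecules at ωB97M-V/def2-TZVP//B3LYP-D3(BJ)/def2-SVP in the gas phase came out 1.9 kcal/mol too high, which counts as a hit.

The zero-point term comes in next, and the climb then stands at a 25.0 kcal/mol barrier at ωB97M-V/def2-TZVP//B3LYP-D3(BJ)/def2-SVP in the gas phase, in electronic energy with zero-point energy, above the separated molecules. Enthalpy brings a 24.6 kcal/mol barrier at ωB97M-V/def2-TZVP//B3LYP-D3(BJ)/def2-SVP in the gas phase, in enthalpy, above the separated molecules. The free energy of activation is the difference in free energy between the transition state and the separated molecules in their standard state, the quantity that enters a rate constant. The harmonic treatment yields a 36.5 kcal/mol barrier at ωB97M-V/def2-TZVP//B3LYP-D3(BJ)/def2-SVP in the gas phase, in free energy (harmonic, 1 atm), above the separated molecules. The treatment of low modes after Grimme leaves a 37.3 kcal/mol barrier at ωB97M-V/def2-TZVP//B3LYP-D3(BJ)/def2-SVP in the gas phase, in free energy (low modes after Grimme, 1 atm), above the separated molecules. The standard state is the remaining choice, and the harmonic treatment there yields a 34.6 kcal/mol barrier at ωB97M-V/def2-TZVP//B3LYP-D3(BJ)/def2-SVP in the gas phase, in free energy (harmonic, 1 M), above the separated molecules. The low-mode treatment on that same footing arrives at a 35.4 kcal/mol barrier at ωB97M-V/def2-TZVP//B3LYP-D3(BJ)/def2-SVP in the gas phase, in free energy (low modes after Grimme, 1 M), above the separated molecules.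

Beyond the saddle point the path runs on to the ring. The path ends with a -63.5 kcal/mol reaction energy at ωB97M-V/def2-TZVP//B3LYP-D3(BJ)/def2-SVP in the gas phase, in electronic energy, between the minima at the two ends of the path. The geometry method has a -62.0 kcal/mol reaction energy at B3LYP-D3(BJ)/def2-SVP in the gas phase, in electronic energy, between the minima at the two ends of the path. The separated species give a -64.3 kcal/mol reaction energy at ωB97M-V/def2-TZVP//B3LYP-D3(BJ)/def2-SVP in the gas phase, in electronic energy, between the separate, relaxed molecules of the two sides. The blind forecast of -45.0 kcal/mol for the reaction energy in electronic energy between the separate, relaxed molecules of the two sides at ωB97M-V/def2-TZVP//B3LYP-D3(BJ)/def2-SVP in the gas phase came out 19.3 kcal/mol too high.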